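Let us put both reactions on the board, starting with the partner they share. The nitrone `[CH2:1]=[N+:3]([O-:9])C(C)(C)C` has a tert-butyl group and O9 on N3, and a bare methylene end at C1. Across from it stands a terminal alkyne, `[CH:4]#[C:2]C` in one member and `[CH:4]#[C:2]CO` in the other. C4 carries only its hydrogen, and C2 carries the group we vary: a methyl group or a hydroxymethyl group. Two bonds form, C1-C2 and O9-C4, and the reacting atoms make a ring of five. C1-N3 drops to a single bond and C2-C4 drops to a double bond. The change sits directly on C2, an atom that gains a bond. The oxygen of the hydroxymethyl group stands with one carbon between it and C2.

What would one look for from the structures alone? The forecaster reasoned that this oxygen would pull on the triple bond and make the alkyne a better acceptor toward the nitrone. It thought that the hydroxyl hydrogen could reach toward O9 in a weak contact at the transition state. The forecaster expected both effects to point the same way. The forecaster concluded that the hydroxymethyl member should have the lower barrier. It guessed a definite gap between the two barriers.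

Now the convention for the energies: barriers are counted from the separated molecules; unless something else is named they are given in electronic energy, in the gas phase, at ωB97M-V/def2-TZVP//B3LYP-D3(BJ)/def2-SVP. The blind forecast that the hydroxymethyl member would have the lower barrier holds: the barrier in electronic energy above the separated molecules at ωB97M-V/def2-TZVP//B3LYP-D3(BJ)/def2-SVP in the gas phase for the hydroxymethyl member, 12.6 kcal/mol, is lower than that for the methyl member, 16.2 kcal/mol. On the size of the gap, the blind forecast of 1.5 kcal/mol for the gap by which the hydroxymethyl member would lie below the other, both barriers taken in electronic energy above the separated molecules at ωB97M-V/def2-TZVP//B3LYP-D3(BJ)/def2-SVP in the gas phase, came out 2.1 kcal/mol too small. Written from one member to the other, the barrier in electronic energy above the separated molecules at ωB97M-V/def2-TZVP//B3LYP-D3(BJ)/def2-SVP in the gas phase of the hydroxymethyl member lies 3.6 kcal/mol below that of the methyl member.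

Now we go to the transition states and look at the new bonds, with C1-C2 at the carbon that carries the group, and then O9-C4. For the bonds we need one definition: the bond orders are of Wiberg's kind, in the IAO basis, at B3LYP-D3(BJ)/def2-SVP. On the position along the path, the transition state is early in both members. The two members are about the same in the mean share of their change in bond order that the two forming bonds have made, the share of its change in bond order that C1-C2 has made, the share of its change in bond order that O9-C4 has made and the synchronicity, all at the transition state. At the transition state of the hydroxymethyl member, C1-C2 and O9-C4 are about equally far along.

Where does each step end? The ring stands complete in `C[C:2]1=[CH:4][O:9][N:3](C(C)(C)C)[CH2:1]1` and in `CC(C)(C)[N:3]1[CH2:1][C:2](CO)=[CH:4][O:9]1`, with the varied group still on C2. The reaction energy in electronic energy between the separate, relaxed molecules of the two sides at ωB97M-V/def2-TZVP//B3LYP-D3(BJ)/def2-SVP in the gas phase for the hydroxymethyl member, -51.2 kcal/mol, is lower than that for the methyl member, -47.1 kcal/mol.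

One more pair of barriers belongs on the board. The barrier in electronic energy above the separated molecules at B3LYP-D3(BJ)/def2-SVP in the gas phase for the methyl member, 11.3 kcal/mol, is higher than that for the hydroxymethyl member, 7.7 kcal/mol.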